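Let us start with what is on the board: `[CH:6]#[N+:9][O-:4].c1ccc([C:8](c2ncco2)=[O:2])cc1>>c1ccc([C@:8]2(c3ncco3)[O:4][N:9]=[CH:6][O:2]2)cc1`. C8 is a carbonyl carbon, and it carries a phenyl ring and a five-membered ring with one nitrogen and one oxygen, attached through the ring carbon that sits between those two atoms. C6 carries a hydrogen and is joined to N9, and N9 carries O4, with a formal plus on nitrogen and a formal minus on oxygen. The step drawn here, read from left to right, is a 1,3-dipolar cycloaddition of a nitrile oxide to a carbonyl group. Partner A is `[CH:6]#[N+:9][O-:4]`, which bears O4, C6 and N9, and partner B is `[O:2]=[C:8](c1ccccc1)c1ncco1`, which bears O2 and C8.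

Two bonds form: C6-O2 and O4-C8. O2-C8 drops to a single bond, C6-N9 goes from triple to double, and a five-membered ring of C8, O4, N9, C6 and O2 closes. How far has each new bond come at the saddle point? Where does that point lie between the two ends? Which partner gives electrons? And how high is the climb?

For the bookkeeping, we agree that bond orders are Wiberg bond orders in the IAO basis and charges are IAO charges, at B3LYP-D3(BJ)/def2-SVP. The optimised saddle point has 1.85 Å for C6-O2 and 2.38 Å for O4-C8 at the transition state, and it shows a single imaginary frequency of 509i cm-1. The new bonds carry a bond order of 0.40 for C6-O2 at the transition state and a bond order of 0.20 for O4-C8. The multiple bonds on the board carry a bond order of 2.12 for C6-N9 and a bond order of 1.46 for O2-C8. Along the path O4-C8 lags behind C6-O2, and along the path the bonds change in one stage. The two forming bonds have made 29% of their change in bond order on average at the transition state, and the transition state is early.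

Now the frontier orbitals, for the question of who gives electrons. The gap from the HOMO of partner B to the LUMO of partner A at B3LYP-D3(BJ)/def2-SVP, 7.5 eV, is larger than the gap from the HOMO of partner A to the LUMO of partner B at B3LYP-D3(BJ)/def2-SVP, 5.1 eV.

On to the energies. Unless something else is named, barriers are counted from the separated molecules and given in electronic energy, in the gas phase, at PBE0-D3(BJ)/def2-TZVP//B3LYP-D3(BJ)/def2-SVP. The climb comes out as a 14.9 kcal/mol barrier at PBE0-D3(BJ)/def2-TZVP//B3LYP-D3(BJ)/def2-SVP in the gas phase, in electronic energy, above the separated molecules. What does the bending of each partner cost? The 23.6 kcal/mol of electronic energy to distort partner A, the 3.3 kcal/mol of electronic energy to distort partner B and the electronic interaction energy of -14.6 kcal/mol between them add up to the barrier of 12.3 kcal/mol in electronic energy above the separated molecules at B3LYP-D3(BJ)/def2-SVP in the gas phase. Past the saddle point, the step ends at a reaction energy of -28.4 kcal/mol at PBE0-D3(BJ)/def2-TZVP//B3LYP-D3(BJ)/def2-SVP in the gas phase, in electronic energy, between the separate, relaxed molecules of the two sides.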